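`FC(F)(F)[C:7]1=[C:9](C(F)(F)F)[C@@H:3]2O[C@H:6]1[CH:2]=[CH:4]2>>FC(F)(F)[C:7]#[C:9]C(F)(F)F.o1[cH:3][cH:4][cH:2][cH:6]1`

`FC(F)(F)[C:7]1=[C:9](C(F)(F)F)[C@:3]2(c3ccccc3Cl)O[C@H:6]1[CH:2]=[CH:4]2>>FC(F)(F)[C:7]#[C:9]C(F)(F)F.Clc1ccccc1-[c:3]1o[cH:6][cH:2][cH:4]1`

The two reactions drawn here belong to one class: read from left to right, each is a retro-Diels-Alder loss of an alkyne from a 7-oxanorbornadiene to a furan.

The hydrogen member and the 2-chlorophenyl member share one bicyclic skeleton. Its bridgeheads are C3 and C6, and three bridges join them: a single oxygen atom, the two-carbon unit C4 and C2 joined by a double bond, and the two-carbon unit C9 and C7, also joined by a double bond. Each of C7 and C9 carries a trifluoromethyl group; C9 is bonded to C3, and C7 to C6. The carbon bridges and the bridgeheads make up a six-membered ring, spanned by the oxygen atom. In both reactions two bonds break, C3-C9 and C6-C7, and this detaches the unit of C7 and C9 from the skeleton. C7-C9 rises to a triple bond, which gives the alkyne with a trifluoromethyl group at each end, the same product in both members. In the remaining five-membered ring, C3-C4 and C2-C6 rise to double bonds, C4-C2 drops to a single bond, and the oxygen atom stays bonded to C3 and C6: this ring is the furan. The one group that is changed stands on C3, a bridgehead and thus an atom that loses a bond, C3-C9. In the hydrogen member, C3 carries a hydrogen atom and the product is furan itself. In the 2-chlorophenyl member, C3 carries a benzene ring, attached through a ring carbon whose neighbour bears chlorine, and the product is a furan with that 2-chlorophenyl group on C3, next to the ring oxygen.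

Gaps of 1.0 kcal/mol or less are left uncalled; the two barriers have the same kind of zero: the reactant at its lowest located minimum; all barriers here are electronic energies in the gas phase; each structure is the one optimised at B3LYP-D3(BJ)/def2-SVP, whatever the level of its energy.

At B3LYP/def2-SVP, the hydrogen member has a barrier of 32.1 kcal/mol and the 2-chlorophenyl member one of 30.4 kcal/mol; the gap is 1.7 kcal/mol, and the lower barrier is the 2-chlorophenyl member's.

The hydrogen member's barrier stands at 32.3 kcal/mol and the 2-chlorophenyl member's at 30.8 kcal/mol at B3LYP-D3(BJ)/def2-SVP; between the two lies a gap of 1.5 kcal/mol, the 2-chlorophenyl member being the lower.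

The change from B3LYP/def2-SVP to B3LYP-D3(BJ)/def2-SVP moves the hydrogen member's barrier by +0.2 kcal/mol and the 2-chlorophenyl member's by +0.4 kcal/mol: the gap (the 2-chlorophenyl member's barrier less the hydrogen member's) goes from -1.7 kcal/mol to -1.5 kcal/mol and so moves by 0.2 kcal/mol.

Among 202 counted pairs that 157 reactions of the class form, by size, the median move is 0.4 kcal/mol for a barrier and 0.2 kcal/mol for a gap, and eight gaps of ten move by 0.4 kcal/mol or less; where the gap is called at B3LYP/def2-SVP, in 92 pairs, the order holds at B3LYP-D3(BJ)/def2-SVP in 88, turns in none and is too close to call in 4; the count takes in this pair too.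

When a further pair of the class is taken up, the gap at B3LYP-D3(BJ)/def2-SVP is usually found within 0.4 kcal/mol of the gap at B3LYP/def2-SVP; a single barrier is another matter: its median move, 0.4 kcal/mol, is at least twice the gap's, 0.2 kcal/mol; the 0.4 kcal/mol comes from the spread of the gaps' moves and says nothing of the error of either level.

Here the gap moves by 0.2 kcal/mol, which is within the allowance of 0.4 kcal/mol; the 2-chlorophenyl member has the lower barrier at B3LYP/def2-SVP and at B3LYP-D3(BJ)/def2-SVP alike: the order holds.

How often such an estimate holds was counted on some computed cases of the class; for further cases it may hold less often.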